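Here is the problem as it is set. We are given the rearrangement `C/[CH:4]=[C:5](/N)[CH2:8][C:3](N)=O>>C[CH:4]([C:3](N)=O)[C:5](N)=[CH2:8]`, one molecule on each side, and we are asked how high the barrier is and what the reaction energy is. The convention for the answer: unless something else is named, an energy here is an electronic energy at B3LYP-D3/TZVP in the gas phase, and a barrier is counted from the reactant as the data set optimised it on its own. The RGD1 data set gives the energies, at B3LYP-D3/TZVP; ours, on the set's geometries, are the bond orders and charges, at B3LYP-D3(BJ)/def2-SVP; the set assigned the saddle point to this reaction with a trained classifier, and it reports no path followed from it at a DFT level.

Let us read the structures before anything else. In the reactant the carbon of the amide group, C3, is bonded to the methylene carbon C8, and C8 is bonded to C5, the carbon that bears the amino group. C5 is double-bonded to C4, which bears a hydrogen and a methyl group. In the product C3 is bonded to C4, and C8 has become a terminal methylene carbon double-bonded to C5. So C3-C4 forms and C8-C3 breaks. Between the two pictures C8-C5 rises to a double bond, and C5-C4 drops to a single bond. The atoms C3, C4, C5 and C8 make up the whole event, so the transition state has to be a ring of four atoms, with the amide carbon bridging the two ends of a three-carbon unit.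

What would one say about the height without a computer? The forecaster reasoned that a thermal shift of a carbon group over three carbons has no comfortable cyclic arrangement open to it, and that this should make the barrier high. It thought that the amino group on C5 could feed electron density into the three-carbon unit while the amide carbon takes density up. The forecaster argued that such charge separation should make it cheaper to stretch one bond and form the other. It concluded that the barrier would be high, though eased by that help. For the geometry the forecaster pictured a nearly symmetric bridge with both partial bonds expected to be long, and it guessed that the breaking bond would be the shorter of the two.

Now the height itself. The calculation gives a barrier in electronic energy at B3LYP-D3/TZVP in the gas phase (above the reactant as the data set optimised it on its own) that comes to 70.6 kcal/mol. On that number: the blind forecast of 39.0 kcal/mol for the barrier in electronic energy at B3LYP-D3/TZVP in the gas phase (above the reactant as the data set optimised it on its own) lies 31.6 kcal/mol under the calculated value.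

Next question: where does the amide carbon sit in the four-membered ring? The calculated saddle point shows C3-C4 at 2.00 Å and C8-C3 at 1.96 Å at the transition state. On the forming bond: the forecast of 2.22 Å for C3-C4 is 0.22 Å longer than the calculated value. On the breaking bond: the forecast of 2.12 Å for C8-C3 is 0.16 Å longer than the calculated value.

How much bonding is there in those two contacts? A word on terms: by bond order is meant the Wiberg bond order in the IAO basis, by charge the IAO charge, at B3LYP-D3(BJ)/def2-SVP on the data set's geometries. The calculation gives a C3-C4 bond order of 0.44 at the transition state and a C8-C3 bond order of 0.49. The two bonds of the three-carbon unit come out with a C8-C5 bond order of 1.15 and a C5-C4 bond order of 1.17. On the position of this picture between the two sides: on average the two forming and breaking bonds stand at 48% of their change in bond order, and the saddle point is central.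

How is the charge distributed over the ring? The calculation puts a charge of 0.44 e on C3 at the transition state, a charge of -0.43 e on C8 and a charge of -0.24 e on C4.

That leaves the balance between the two isomers. Both sides hold one amide group, one amino group on a double bond and the same count of carbon-carbon bonds, so we ask the calculation directly. It gives a reaction energy of -0.7 kcal/mol in electronic energy at B3LYP-D3/TZVP in the gas phase (between the molecules of the two sides, each as the data set optimised it on its own). For the way back we have a reverse barrier of 71.3 kcal/mol in electronic energy at B3LYP-D3/TZVP in the gas phase (above the product as the data set optimised it on its own).

In short: a barrier of 70.6 kcal/mol in electronic energy at B3LYP-D3/TZVP in the gas phase (above the reactant as the data set optimised it on its own); a reaction energy of -0.7 kcal/mol in electronic energy at B3LYP-D3/TZVP in the gas phase (between the molecules of the two sides, each as the data set optimised it on its own).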